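`C[C:8]#[N+:2][O-:3].O=C/[CH:7]=[CH:5]/c1ccco1`

Both reactions start from the same molecule, `C[C:8]#[N+:2][O-:3]`, and both end in a ring of five atoms: C8, N2, O3, C7 and C5. The other reactant keeps one frame in the two cases, an aldehyde group on C7, with C7 joined to C5 by a double bond. C8 and O3 are the two ends of the common reactant. The new bonds are C8-C5 and O3-C7, C8-N2 drops from a triple to a double bond, and C5-C7 drops to a single bond.

One group differs, and it stands on C5: 2-furyl in `O=C/[CH:7]=[CH:5]/c1ccco1`, trifluoromethyl in `O=C/[CH:7]=[CH:5]/C(F)(F)F`. C5 gains a bond, C8-C5, and the varied group sits directly on that reacting atom. C7, the other carbon that gains a bond, is its neighbour.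

This exchange opens several questions. Does it alter the height of the barrier, and in which direction? Does it alter how far the two new bonds have come at the transition state, or the charges on the reacting atoms? Where does each reaction end?

For the energies, energies are given in electronic energy at ωB97M-V/def2-TZVP//B3LYP-D3(BJ)/def2-SVP in the gas phase, unless something else is named, and a barrier is counted from the separated molecules. The computed effect on the barrier runs from one member to the other: from the trifluoromethyl member to the 2-furyl member the barrier in electronic energy above the separated molecules at ωB97M-V/def2-TZVP//B3LYP-D3(BJ)/def2-SVP in the gas phase goes up by 4.9 kcal/mol, from 8.6 kcal/mol to 13.5 kcal/mol.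

Now the transition state of each member. In both, the reacting atoms form a ring of five atoms, and the aldehyde's carbonyl group is s-cis to the reacting C5-C7 double bond. Bond orders are Wiberg bond orders in the IAO basis and charges are IAO charges, at B3LYP-D3(BJ)/def2-SVP. Where on the path do these structures stand? The transition state is early in both members.

The bond that touches the varied group is C8-C5, and the next to ask about is O3-C7. How far have the two forming bonds come, how evenly do they change, and what do the atoms around them carry? The two members are about the same in the mean share of their change in bond order that the two forming bonds have made, the charge on C8, the charge on O3, the charge on C7 and the synchronicity, all at the transition state.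

C5 carries the varied group. What charge does it hold at the transition state? The charge on C5 at the transition state of the 2-furyl member, -0.14 e, is more positive than that at the transition state of the trifluoromethyl member, -0.19 e.

Beyond the saddle point the path runs on to the ring products, `CC1=NO[C@H](C=O)[C@H]1c1ccco1` for the 2-furyl member and `CC1=NO[C@H](C=O)[C@H]1C(F)(F)F` for the trifluoromethyl member. In the calculation, the reaction energy in electronic energy between the separate, relaxed molecules of the two sides at ωB97M-V/def2-TZVP//B3LYP-D3(BJ)/def2-SVP in the gas phase for the trifluoromethyl member, -48.3 kcal/mol, is lower than that for the 2-furyl member, -41.0 kcal/mol.

A second computed pair of barriers closes the case: the barrier in electronic energy above the separated molecules at B3LYP-D3(BJ)/def2-SVP in the gas phase for the trifluoromethyl member, 3.0 kcal/mol, is lower than that for the 2-furyl member, 9.6 kcal/mol.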